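Which bonds change in `C[CH2:1][OH:9].C[C:8](C)=[N:5]CC#N>>C[CH:1]=[O:9].C[CH:8](C)[NH:5]CC#N`, and what sits at the atoms that react?

The step drawn here, read from left to right, is an uncatalysed transfer of two hydrogens from an alcohol to an imine.

The alcohol is ethanol, `C[CH2:1][OH:9]`: C1 bears a methyl group, one unnamed hydrogen, H1 and the oxygen O9, and O9 bears H9. The imine `C[C:8](C)=[N:5]CC#N` has C8 doubly bonded to N5; C8 carries two methyl groups, and N5 carries a methylene group that bears the cyano group. Each side of the step holds two molecules, and neither side carries a formal charge as drawn. H1 passes from C1 to C8: C1-H1 breaks and H1-C8 forms. H9 passes from O9 to N5: O9-H9 breaks and H9-N5 forms. C1-O9 rises to a double bond, and C8-N5 drops to a single bond. On the product side stand acetaldehyde, `C[CH:1]=[O:9]`, whose carbonyl carbon C1 bears the methyl group and one hydrogen, and the amine `C[CH:8](C)[NH:5]CC#N`, where C8 bears the former H1 beside its two methyl groups and N5 bears the former H9 beside the methylene group.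

Each reaction energy is taken between the separate, relaxed molecules of the two sides; electronic energies in the gas phase are used throughout; the two levels differ in how the energy is computed, not in the structures: the geometries are those of B3LYP-D3(BJ)/def2-SVP. This step's reaction energy is -7.4 kcal/mol at B3LYP-D3(BJ)/def2-SVP and -5.8 kcal/mol at ωB97M-V/def2-TZVP; that is a shift of +1.6 kcal/mol. Over 188 counted steps of this class, the shift has its median at +1.7 kcal/mol; +0.2 kcal/mol to +2.8 kcal/mol holds eight of ten; among those counted, this step lies inside that span. For a further step of this class, add 1.7 kcal/mol to the value at B3LYP-D3(BJ)/def2-SVP, and the result estimates that step's reaction energy at ωB97M-V/def2-TZVP, give or take 1.5 kcal/mol (how far that span reaches from its median); the margin is on the shift between the two levels alone, not on how accurate either level is; a margin of more than half the median (1.5 kcal/mol on 1.7 kcal/mol) leaves the sign of the shift settled in eight cases of ten and its size open between +0.2 kcal/mol and +2.8 kcal/mol: what carries over is which way, not how far. For this step the rule yields -7.4 kcal/mol plus 1.7 kcal/mol, that is -5.7 kcal/mol; the calculation at ωB97M-V/def2-TZVP has -5.8 kcal/mol, a gap of 0.1 kcal/mol, inside the margin; without the median shift the two values lie 1.6 kcal/mol apart.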